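The question: for the step `c12c(c(c(Br)c(c2Br)Br)OC[C@H]([N:4](CC)CC)O)OC(C)(C1)C.C(=C)[CH2:6][Br:5]>>c12c(OC[C@@H](O)[N+:4](CC)([CH2:6]C=C)CC)c(Br)c(c(Br)c1CC(O2)(C)C)Br.[Br-:5]`, how large is the barrier, and how long are N4-C6 and C6-Br5 in the transition structure? The forecaster could see the structures and the bonds that change, but it could see no number from the calculation. The step is a substitution of halide by a tertiary amine. In the reactants N4 carries two ethyl groups and a carbon bearing a hydroxyl group, and C6 carries Br5 and a vinyl group. In the products N4 is bonded to C6 and has a positive charge, and Br5 stands as bromide. N4-C6 forms and C6-Br5 breaks.

The forecaster pictured the lone pair on N4 attacking C6 from the rear with bromide leaving in the same motion. It reasoned that a separated charge pair from two neutral partners should make the transition state pay for that charge. It thought the transition state should therefore be late with C6-Br5 stretched and N4-C6 substantially formed. The forecaster expected the groups on N4 to raise the barrier and to keep N4-C6 somewhat longer than with a simple tertiary amine. It reasoned that the oxygen on the branched carbon should make the lone pair less available. The forecaster expected the vinyl group to lower the barrier through overlap at C6, and bromide should be a good leaving group. The hydroxyl group was thought to sit near the departing bromine and to ease the developing anion. The forecaster concluded that these effects should give one figure for the barrier and one length for each changing bond.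

The origin of both energies and geometries is a neural network potential, OrbMol v2. Values are gas-phase free energy (low modes treated after Grimme, 1 atm and 298 K), counted from the complex of both partners, unless said otherwise. For the step as drawn, the calculation arrives at a barrier of 27.9 kcal/mol. The blind forecast of 23.5 kcal/mol for the barrier ended up 4.4 kcal/mol too low. One initial conformer underlies the barrier.

Now the two changing bonds. The charges and the Wiberg bond orders were taken from GFN2-xTB. The saddle point structure has an N4-C6 bond order of 0.34 in the transition structure and a C6-Br5 bond order of 0.42. For the bond between N4 and C6, the optimised structures have an N4-C6 distance of 1.51 Å at the product end of the path and N4-C6 measuring 2.03 Å in the transition state. The guess of 2.07 Å for N4-C6 proved 0.04 Å too long. For the bond between C6 and Br5, the computation gives a C6-Br5 distance of 1.97 Å in the path's first minimum and C6-Br5 measuring 2.63 Å in the transition structure. The forecast of 2.52 Å for C6-Br5 came out 0.11 Å too short. The potential imitates ωB97M-V in def2-TZVPD.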